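Notes to self on `C[C:7](C)([CH3:2])[CH2:9]O[N:3]=[CH2:1]>>C[C:7](C)=[CH2:2].O1[N:3]([CH3:1])[CH2:9]1`, read off the drawing before any numbers.

The reactant `[CH2:1]=[N:3]O[CH2:9][C:7](C)(C)[CH3:2]` has a terminal methylene carbon, C1, double-bonded to N3. N3 carries an oxygen, and that oxygen carries the methylene carbon C9. C9 hangs on the quaternary carbon C7, which bears three methyl groups. One of these is C2, with the hydrogen H2. On the other side of the arrow stand two molecules, the alkene `C=C(C)C` and the three-membered ring `CN1CO1`.

Bond bookkeeping. C2-H2 breaks and C7-C9 breaks. C1-H2 forms and C9-N3 forms. C7-C2 rises to a double bond, and C1-N3 drops to a single bond. The oxygen is bonded to N3 and to C9 on both sides, so the new C9-N3 bond closes the small ring. The reacting atoms C1, N3, C9, C7, C2 and H2 make a ring of six at the saddle point.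

What would one guess from the drawing alone? The forecaster reasoned that C7-C9 joins two saturated carbons with nothing on C7 to ease its cleavage. It reasoned that the two spectator methyl groups would give only slight help through the developing alkene. The forecaster judged the methyl hydrogen to sit in a strong and unpolarised bond. The forecaster thought the product side would be costly, since the small ring and the lost double bond at nitrogen should outweigh the new alkene and the new bond to hydrogen. The barrier was therefore expected to be very high. The forecaster inferred that the saddle point should be product-like. The hydrogen was expected to sit close to C1, with its old bond to C2 stretched well beyond normal length, and the new bond was expected to be further along than the old one.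

Now the geometry. The calculation puts 1.50 Å for C1-H2 and 1.76 Å for C9-N3 and 1.26 Å for C2-H2 and 2.35 Å for C7-C9 at the transition state. On the new bond to hydrogen: the forecast of 1.28 Å for C1-H2 is 0.22 Å shorter than the calculated value. On the old one: the forecast of 1.50 Å for C2-H2 is 0.24 Å longer than the calculated value.

Distances alone do not tell how far each bond has come, and for that I need bond orders. A note on definitions: bond orders are Wiberg bond orders in the IAO basis and charges are IAO charges, at B3LYP-D3(BJ)/def2-SVP on the data set's geometries. For the hydrogen transfer, C1-H2 stands at 36% of its change in bond order at the transition state, and C2-H2 stands at 38% of its change in bond order. On these two bonds: the blind forecast that C1-H2 would be further along than C2-H2 at the transition state does not hold: C2-H2 and C1-H2 are about equally far along at the transition state. For the carbon skeleton, C7-C9 stands at 64% of its change in bond order at the transition state, and C9-N3 stands at 57% of its change in bond order. Setting skeleton beside hydrogen: at the transition state, C7-C9 is further along than C2-H2, and at the transition state, C9-N3 is further along than C2-H2. The two bonds that only change order show a C7-C2 bond order of 1.30 at the transition state and a C1-N3 bond order of 1.38. Over the whole set, the four forming and breaking bonds have made 49% of their change in bond order on average, and the transition state is central.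

Does charge pile up on the hydrogen in flight? The calculation gives 0.14 e on H2 at the transition state, with -0.36 e on C2 and -0.25 e on C1 on its two carbon neighbours.

Energies next, with the convention noted once: barriers are counted from the reactant as the data set optimised it on its own; unless something else is named they are given in electronic energy, in the gas phase, at B3LYP-D3/TZVP. The RGD1 data set gives the energies, at B3LYP-D3/TZVP; ours, on the set's geometries, are the bond orders and charges, at B3LYP-D3(BJ)/def2-SVP; the set assigned the saddle point to this reaction with a trained classifier, and it reports no path followed from it at a DFT level. The calculation gives a barrier of 101.5 kcal/mol in electronic energy at B3LYP-D3/TZVP in the gas phase (above the reactant as the data set optimised it on its own). On the height: the blind forecast of 68.0 kcal/mol for the barrier in electronic energy at B3LYP-D3/TZVP in the gas phase (above the reactant as the data set optimised it on its own) lies 33.5 kcal/mol under the calculated value. Comparing the two sides, the calculation gives a reaction energy in electronic energy at B3LYP-D3/TZVP in the gas phase (between the molecules of the two sides, each as the data set optimised it on its own) that comes to 38.8 kcal/mol. For the back reaction, alkene plus three-membered ring, the calculation gives a 62.8 kcal/mol reverse barrier in electronic energy at B3LYP-D3/TZVP in the gas phase (above the separate products, each as the data set optimised it on its own).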